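`CC(=O)O/[CH:6]=[CH:2]/[CH:4]=[CH2:8].C[C:1](c1ccccc1)=[S:3]>>CC(=O)O[C@H:6]1[CH:2]=[CH:4][CH2:8][S:3][C@:1]1(C)c1ccccc1`

`CC(=O)O/[CH:6]=[CH:2]/[CH:4]=[CH2:8].C[C:1](c1ccco1)=[S:3]>>CC(=O)O[C@@H:6]1[CH:2]=[CH:4][CH2:8][S:3][C@@:1]1(C)c1ccco1`

Taken from left to right as drawn, each of the two reactions is a hetero-Diels-Alder reaction of a diene with a thiocarbonyl compound.

The single change between the two reactions is the ring on C1: a phenyl group in the phenyl member, a 2-furyl group in the 2-furyl member, bonded through the furan carbon next to the ring oxygen. The left-hand side of each member holds two molecules. One is the same open-chain diene in both, a chain of four carbons, C6, C2, C4 and C8, with double bonds between C6 and C2 and between C4 and C8, an acetoxy group on C6 and a methylene end at C8. The other is the thiocarbonyl compound, whose C1 carries a double bond to S3, a methyl group and the ring that differs. The right-hand side of each member holds one molecule, a six-membered ring of C1, C6, C2, C4, C8 and S3. Two bonds exist there that the left-hand side lacks: C6-C1 and C8-S3 are new bonds, and they close the ring. No pair of bonded atoms comes apart; three double bonds are gone. C6-C2 drops to a single bond, C4-C8 drops to a single bond, and C1-S3 drops to a single bond. C2-C4 rises to a double bond. In both members, on both sides, the ring that differs stands directly on C1, an atom whose bonds change: on the left-hand side C1 is the carbon of the double bond to S3, and on the right-hand side it is the ring carbon at which C6-C1 and the single bond to S3 meet.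

Which member has the lower, that is the more negative, reaction energy is said only for differences above 1.0 kcal/mol; reactants and products keep the structures optimised at B3LYP-D3(BJ)/def2-SVP, at whichever level their energy is computed; the four reaction energies are electronic energies, computed for the gas phase; either member's reaction energy is a difference between the separate, relaxed molecules of the two sides: right-hand side less left-hand side. For the reaction energy at B3LYP-D3(BJ)/def2-SVP the calculation returns -32.4 kcal/mol for the phenyl member and -29.0 kcal/mol for the 2-furyl member; the difference comes to 3.4 kcal/mol, and the lower value belongs to the phenyl member. Taken at B3LYP-D3(BJ)/def2-TZVP, the reaction energy is -26.9 kcal/mol in the phenyl member's case and -23.1 kcal/mol in the 2-furyl member's, so that the phenyl member lies 3.8 kcal/mol lower. On paper, the 2-furyl member's reaction forwards and the phenyl member's backwards add up to an exchange, whose energy is the 2-furyl member's reaction energy less the phenyl member's. The step from B3LYP-D3(BJ)/def2-SVP to B3LYP-D3(BJ)/def2-TZVP changes the reaction energy of the phenyl member by +5.5 kcal/mol and that of the 2-furyl member by +5.9 kcal/mol; that takes the difference from +3.4 kcal/mol to +3.8 kcal/mol: a change of 0.4 kcal/mol. For 32 counted pairs from 54 reactions of the class, signs aside, the median is 5.3 kcal/mol for a reaction energy's shift and 0.2 kcal/mol for a difference's change, and 0.5 kcal/mol bounds the change in eight pairs out of ten; ranking is possible at B3LYP-D3(BJ)/def2-SVP for 26 pairs: at B3LYP-D3(BJ)/def2-TZVP the ranking comes out the same in 25, opposite in none, too close to call in 1; the pairs counted for the class include this pair. For a pair of the class that was not counted, the difference at B3LYP-D3(BJ)/def2-SVP serves as the estimate at B3LYP-D3(BJ)/def2-TZVP, to within 0.5 kcal/mol eight times out of ten; in 25 of the 26 ranked pairs the lower member stays the same; for a single reaction energy the median shift is 5.3 kcal/mol: at least twice a difference's 0.2 kcal/mol; agreement between the two settings is counted; the accuracy of either level is a separate matter. This pair: a change of 0.4 kcal/mol in the difference, within the 0.5 kcal/mol that covers eight pairs in ten; the ranking is the same both times: the phenyl member lies lower at B3LYP-D3(BJ)/def2-SVP and at B3LYP-D3(BJ)/def2-TZVP.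

How often such an estimate holds was counted on some computed cases of the class; for further cases it may hold less often.

On the same geometries the more reliable ωB97M-V/def2-TZVP gives reaction energies of -37.5 kcal/mol for the phenyl member and -34.9 kcal/mol for the 2-furyl member.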